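`C/[C:1](=[NH+:8]/[CH2-:6])[CH2:4]C`

The atoms that take part form a ring of five at the saddle point: C6, N8, C1, C4 and the migrating hydrogen H4. In the reactant `C/[C:1](=[NH+:8]/[CH2-:6])[CH2:4]C` the methylene carbon C6 carries a formal negative charge and its neighbour N8 a formal positive one; N8 is drawn with a double bond to C1, and C1 bears a methyl group and the carbon C4, from which H4 departs. In the product `C/[C:1]([NH:8][CH3:6])=[CH:4]/C` both formal charges are gone. The C4-H4 bond breaks and the C6-H4 bond forms, so that C6 ends as the methyl group on nitrogen. The C1-C4 bond rises to a double bond, and the C1-N8 bond drops to a single bond.

The saddle point and the two minima that it connects were optimised at B3LYP-D3(BJ)/def2-SVP in the gas phase, and every other level enters as a single point on those structures. Two questions are open for this case. How high is the climb from the reactant minimum to the hydrogen transfer? And how much does that number move when the level is changed while the structures stay as they are?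

A convention is needed at this point: energies are given in electronic energy at B3LYP-D3(BJ)/def2-SVP in the gas phase, unless something else is named, and a barrier is counted from the minimum at the reactant end of the path. At the level of the optimisation itself, the hydrogen shift has a 22.5 kcal/mol barrier in electronic energy above the minimum at the reactant end of the path at B3LYP-D3(BJ)/def2-SVP in the gas phase. Leaving out the dispersion correction, the single points yield a 22.8 kcal/mol barrier in electronic energy above the minimum at the reactant end of the path at B3LYP/def2-SVP//B3LYP-D3(BJ)/def2-SVP in the gas phase. The third level in the set gives a 22.9 kcal/mol barrier in electronic energy above the minimum at the reactant end of the path at M06-2X/def2-TZVP//B3LYP-D3(BJ)/def2-SVP in the gas phase.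

The reaction energies are a separate matter. The calculation finds a reaction energy of -25.1 kcal/mol in electronic energy between the minima at the two ends of the path at B3LYP-D3(BJ)/def2-SVP in the gas phase. Next comes a reaction energy of -25.2 kcal/mol in electronic energy between the minima at the two ends of the path at B3LYP/def2-SVP//B3LYP-D3(BJ)/def2-SVP in the gas phase, and the remaining single points give a reaction energy of -29.7 kcal/mol in electronic energy between the minima at the two ends of the path at M06-2X/def2-TZVP//B3LYP-D3(BJ)/def2-SVP in the gas phase.

What remains is the size of the shifts in the barrier, taken in the same order. As for the dispersion term, at B3LYP-D3(BJ)/def2-SVP, in electronic energy, the D3(BJ) dispersion term moves the barrier, counted from the minimum at the reactant end of the path, by 0.3 kcal/mol, which counts as about the same. As for the change of level, set against B3LYP-D3(BJ)/def2-SVP, M06-2X/def2-TZVP//B3LYP-D3(BJ)/def2-SVP moves the barrier, counted from the minimum at the reactant end of the path, by 0.4 kcal/mol, which counts as about the same, both in electronic energy in the gas phase.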